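Look at the atoms that will react, and at what hangs on them. Here is the reaction as drawn: `Fc1c(F)c(F)c([C:9]#[N+:3][S-:5])c(F)c1F.CC(C)(C)[C:6]#[CH:7]>>CC(C)(C)[c:6]1[s:5][n:3][c:9](-c2c(F)c(F)c(F)c(F)c2F)[cH:7]1`. What sits on C9? A benzene ring carrying five fluorine atoms, and next to it N3, with its formal positive charge, and then S5, with its formal negative charge. And the alkyne? C6 carries a tert-butyl group, while C7 carries a single hydrogen. Now compare the two sides. C9 ends up bonded to C7 and S5 to C6, so two bonds form, C9-C7 and S5-C6. The product has a five-membered ring made of S5, N3, C9, C7 and C6.

As drawn, from left to right, this step is a 1,3-dipolar cycloaddition of a nitrile sulfide to an alkyne.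

You have the step; what do you want to know about its energy? How high is the barrier, what does each level give for it, and how far does each level differ from the level of the geometry? Fix the convention now. The level is B3LYP-D3(BJ)/def2-SVP in the gas phase and the energies are given in electronic energy, unless something else is named; a barrier is counted from the separated molecules. The saddle point and the minima on both sides were optimised at B3LYP-D3(BJ)/def2-SVP, and every other level you meet here is a single point on those geometries.

How high is the barrier, then? The calculation gives a 6.0 kcal/mol barrier in electronic energy above the separated molecules at B3LYP-D3(BJ)/def2-SVP in the gas phase. Now take the single points in the order of their names. The one that changes the basis set of the geometry's level yields an 8.9 kcal/mol barrier in electronic energy above the separated molecules at B3LYP-D3(BJ)/def2-TZVP//B3LYP-D3(BJ)/def2-SVP in the gas phase. Its neighbour in name comes out with a 13.9 kcal/mol barrier in electronic energy above the separated molecules at B3LYP/6-31G(d)//B3LYP-D3(BJ)/def2-SVP in the gas phase. Turn to a functional of another name and you find a 5.8 kcal/mol barrier in electronic energy above the separated molecules at PBE0-D3(BJ)/def2-SVP//B3LYP-D3(BJ)/def2-SVP in the gas phase. One further name brings a 10.2 kcal/mol barrier in electronic energy above the separated molecules at ωB97X-D/def2-SVP//B3LYP-D3(BJ)/def2-SVP in the gas phase.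

What about the two sides of the reaction? The level of the geometry has a -81.9 kcal/mol reaction energy in electronic energy between the separate, relaxed molecules of the two sides at B3LYP-D3(BJ)/def2-SVP in the gas phase. Its single point with the changed basis set has a -78.8 kcal/mol reaction energy in electronic energy between the separate, relaxed molecules of the two sides at B3LYP-D3(BJ)/def2-TZVP//B3LYP-D3(BJ)/def2-SVP in the gas phase, and its neighbour in name has a -73.7 kcal/mol reaction energy in electronic energy between the separate, relaxed molecules of the two sides at B3LYP/6-31G(d)//B3LYP-D3(BJ)/def2-SVP in the gas phase. The calculation then arrives at a -92.5 kcal/mol reaction energy in electronic energy between the separate, relaxed molecules of the two sides at PBE0-D3(BJ)/def2-SVP//B3LYP-D3(BJ)/def2-SVP in the gas phase. The remaining name brings a -88.9 kcal/mol reaction energy in electronic energy between the separate, relaxed molecules of the two sides at ωB97X-D/def2-SVP//B3LYP-D3(BJ)/def2-SVP in the gas phase.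

Now go back to the barrier and set each level against the level of the geometry, in the same order. Going from B3LYP-D3(BJ)/def2-SVP to B3LYP-D3(BJ)/def2-TZVP//B3LYP-D3(BJ)/def2-SVP, in electronic energy in the gas phase, raises the barrier, counted from the separated molecules, by 2.9 kcal/mol. Next, going from B3LYP-D3(BJ)/def2-SVP to B3LYP/6-31G(d)//B3LYP-D3(BJ)/def2-SVP, in electronic energy in the gas phase, raises the barrier, counted from the separated molecules, by 7.9 kcal/mol. Then, going from B3LYP-D3(BJ)/def2-SVP to PBE0-D3(BJ)/def2-SVP//B3LYP-D3(BJ)/def2-SVP, in electronic energy in the gas phase, moves the barrier, counted from the separated molecules, by 0.2 kcal/mol, which counts as about the same. Finally, going from B3LYP-D3(BJ)/def2-SVP to ωB97X-D/def2-SVP//B3LYP-D3(BJ)/def2-SVP, in electronic energy in the gas phase, raises the barrier, counted from the separated molecules, by 4.2 kcal/mol. Outside that comparison, for steps of this kind the more reliable ωB97M-V/def2-TZVP puts the reaction energy about 9 kcal/mol lower than B3LYP-D3(BJ)/def2-TZVP does, which would make it about -88 kcal/mol for this step. ωB97M-V/def2-TZVP also gives this step a barrier of 10.5 kcal/mol.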